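In `CCOC(=O)[C:3]#[N+:9][S-:8].C[CH:6]=[O:4]>>CCOC(=O)[C:3]1=[N:9][S:8][C@H:6](C)[O:4]1` the bonds to be made are C3-O4 and S8-C6, and none is broken outright: C3-N9, drawn triple, becomes a double bond, and O4-C6 drops to a single bond. The step drawn here, read from left to right, is a 1,3-dipolar cycloaddition of a nitrile sulfide to a carbonyl group. In the nitrile sulfide, C3 carries the ethyl ester group and is joined to N9, which bears a formal positive charge. S8, the terminal atom beyond N9, bears a formal negative charge. The carbonyl partner is acetaldehyde: C6 carries a methyl group and a hydrogen, and O4 is the carbonyl oxygen. The two ends of the nitrile sulfide are C3 and S8, which take up O4 and C6 respectively. The product is a neutral five-membered ring of C3, N9, S8, C6 and O4, with no formal charge left on N9 or S8. In it, C3 bears the ester group and O4, and C6 is a stereocentre bearing the methyl group, a hydrogen, O4 and S8, drawn as a single enantiomer. On geometries from B3LYP-D3(BJ)/def2-SVP throughout: electronic energies in the gas phase, with barriers from the separated molecules. 8.1 kcal/mol at M06-2X/def2-TZVP, 6.2 kcal/mol at ωB97M-V/def2-TZVP: this step's barrier moves by -1.9 kcal/mol between the two. In its class 52 steps are computed alike, median move -1.9 kcal/mol; eight of ten are found in the span from -2.4 kcal/mol to -1.4 kcal/mol: this step lies inside that span. For a next step computed alike expect the barrier at ωB97M-V/def2-TZVP within 0.5 kcal/mol of its barrier at M06-2X/def2-TZVP plus the class's median: the sum lay that near in eight of ten or more of the steps counted. By themselves this step's two barriers differ by 1.9 kcal/mol; adding the median gives 6.2 kcal/mol and leaves 0.0 kcal/mol: within the allowance. None of the 52 steps counted is this step.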